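Let us start with the drawing, `F[C:2]([CH+][CH:6]=[CH2:3])=[CH2:1]`. The fluorine sits on C2, a reacting atom, and C2 carries the methylene end C1 through a double bond. At the far end of the chain, the methylene end C3 is double-bonded to C6. A carbon with the formal positive charge links C2 to C6. C3-C1 forms, while C3-C6 and C2-C1 drop to a single bond and the bond from C2 to the linking carbon rises to a double bond. The product, `FC1=C[CH+]CC1`, is a five-membered ring that keeps the fluorine and the formal positive charge.

What should this cost? The forecaster reasoned that the chain should fold to bring C1 and C3 together, and that this should pay for part of the barrier. It also expected the rest of the cost to come from disrupting the delocalization before the new bond would pay back. The forecaster thought the fluorine would tilt things toward the product. In the open cation C2 should carry little positive charge, and the forecaster reasoned that the fluorine would mainly withdraw there. In the product C2 would be an end of the allyl unit, and the fluorine lone pairs should donate into the empty orbital there. That donation was expected to lower the product energy. The forecaster concluded that the barrier should lie a little below that of the unsubstituted cation, and that the closure should be clearly exothermic.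

One convention for the whole board: unless something else is named, an energy here is an electronic energy at ωB97M-V/def2-TZVP on geometries from B3LYP-D3(BJ)/def2-SVP in the gas phase, and a barrier is counted from the reactant at its lowest located minimum.

How high is the saddle point? The calculation gives the closure a 10.8 kcal/mol barrier in electronic energy above the reactant at its lowest located minimum at ωB97M-V/def2-TZVP//B3LYP-D3(BJ)/def2-SVP in the gas phase. The blind forecast of 14.0 kcal/mol for the barrier in electronic energy above the reactant at its lowest located minimum at ωB97M-V/def2-TZVP//B3LYP-D3(BJ)/def2-SVP in the gas phase was 3.2 kcal/mol too high.

Now the two ends of the step, where we write down a reaction energy of -32.0 kcal/mol in electronic energy between the separate, relaxed molecules of the two sides at ωB97M-V/def2-TZVP//B3LYP-D3(BJ)/def2-SVP in the gas phase. The blind forecast of -22.0 kcal/mol for the reaction energy in electronic energy between the separate, relaxed molecules of the two sides at ωB97M-V/def2-TZVP//B3LYP-D3(BJ)/def2-SVP in the gas phase was 10.0 kcal/mol too high.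

Back to the saddle point, for which the count has a second starting point. There we read a 2.6 kcal/mol barrier in electronic energy above the minimum at the reactant end of the path at ωB97M-V/def2-TZVP//B3LYP-D3(BJ)/def2-SVP in the gas phase.

Now the level of theory. The barrier in electronic energy above the reactant at its lowest located minimum in the gas phase, always with the saddle point and the minima on both sides as optimised at B3LYP-D3(BJ)/def2-SVP, comes to 13.3 kcal/mol at B3LYP-D3(BJ)/def2-SVP, 13.0 kcal/mol at B3LYP-D3(BJ)/def2-TZVP, 12.4 kcal/mol at M06-2X/def2-TZVP, 12.4 kcal/mol at ωB97X-D/def2-SVP and 10.8 kcal/mol at ωB97M-V/def2-TZVP. We take the shifts one at a time against the level of the geometry. To begin, going from B3LYP-D3(BJ)/def2-SVP to B3LYP-D3(BJ)/def2-TZVP//B3LYP-D3(BJ)/def2-SVP, in electronic energy in the gas phase, moves the barrier, counted from the reactant at its lowest located minimum, by 0.3 kcal/mol, which counts as about the same. Next on the board, going from B3LYP-D3(BJ)/def2-SVP to M06-2X/def2-TZVP//B3LYP-D3(BJ)/def2-SVP, in electronic energy in the gas phase, moves the barrier, counted from the reactant at its lowest located minimum, by 0.9 kcal/mol, which counts as about the same. Then, going from B3LYP-D3(BJ)/def2-SVP to ωB97X-D/def2-SVP//B3LYP-D3(BJ)/def2-SVP, in electronic energy in the gas phase, moves the barrier, counted from the reactant at its lowest located minimum, by 0.9 kcal/mol, which counts as about the same.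

Last, we surround the cation with a continuum. Going from the gas phase to a conductor-like polarizable continuum model of toluene at B3LYP-D3(BJ)/def2-SVP, in electronic energy, moves the barrier, counted from the reactant at its lowest located minimum, by 1.0 kcal/mol, which counts as about the same, while going from the gas phase to the SMD (solvation model based on density) continuum model of toluene at B3LYP-D3(BJ)/def2-SVP, in electronic energy, lowers the barrier, counted from the reactant at its lowest located minimum, by 1.6 kcal/mol. The other medium completes the board: going from the gas phase to a conductor-like polarizable continuum model of acetonitrile at B3LYP-D3(BJ)/def2-SVP, in electronic energy, lowers the barrier, counted from the reactant at its lowest located minimum, by 1.6 kcal/mol, and going from the gas phase to the SMD (solvation model based on density) continuum model of acetonitrile at B3LYP-D3(BJ)/def2-SVP, in electronic energy, lowers the barrier, counted from the reactant at its lowest located minimum, by 2.2 kcal/mol.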